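What does it take to get from left to right in `CC(=O)/[CH:2]=[N+:9](/C)[CH2-:6].NC(=O)[CH:4]=[CH2:7]>>CC(=O)[C@H:2]1[N:9](C)[CH2:6][C@H:4](C(N)=O)[CH2:7]1`, and how high is the barrier on the way?

Start with the bonds. C2-C7 and C6-C4 are the two that have to be made, and nothing has to be broken outright. To see how they arise, take each molecule in turn.

The molecule on the left, `CC(=O)/[CH:2]=[N+:9](/C)[CH2-:6]`, is an azomethine ylide, and its working part is the row C2, N9, C6. C2 bears a hydrogen and an acetyl group and is doubly bonded to N9. N9 carries a methyl group and the formal positive charge. C6 is a methylene end with the formal negative charge, joined to N9 by a single bond as drawn. The two carbon ends of that row, C2 and C6, are the atoms that take up the new bonds.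

The other molecule, `NC(=O)[CH:4]=[CH2:7]`, is acrylamide. C4 bears a hydrogen and the carboxamide group, C7 is the terminal methylene, and a double bond joins the two.

Now pair the ends as the labels say: C2 meets C7, and C6 meets C4. Walk around the labels: C2, N9, C6, C4, C7 and back to C2. The product `CC(=O)[C@@H:2]1[CH2:7][C@@H:4](C(N)=O)[CH2:6][N:9]1C` is therefore a five-membered ring containing one nitrogen, a pyrrolidine. In that ring C7 lies between C2 and C4, and C6 lies between N9 and C4. The acetyl group stays on C2, the carboxamide group stays on C4, and the methyl group stays on N9, which is neutral in the product and has three single bonds. Both formal charges of the ylide are gone as drawn.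

That leaves the height of the pass between these two ends. The saddle point of this step has the endo shape.

Energies are electronic, at B3LYP-D3(BJ)/def2-SVP; the barrier is counted from the complex of the two partners; each number in a solvent rests on single points at the gas-phase geometries and is set against the gas phase; 0.5 kcal/mol or less counts as about the same. The calculation gives this step a barrier of 5.2 kcal/mol in the gas phase. In acetonitrile the conductor-like model raises the barrier by 0.8 kcal/mol and SMD raises it by 0.5 kcal/mol: the second counts as about the same as in the gas phase. In toluene the conductor-like model raises the barrier by 0.4 kcal/mol and SMD raises it by 0.2 kcal/mol: both count as about the same as in the gas phase. In the conductor-like model the barrier comes out about the same in acetonitrile and in toluene: 0.4 kcal/mol apart. Charges are IAO charges. The labelled atoms are C2, N9 and C6 of the ylide and C4 and C7 of acrylamide: C2-C7 and C6-C4 form between them, and C7-C4 drops to a single bond. Signs aside, the labelled atoms bear 0.13 e less charge at the transition state than at the reactant end of the path. In every 100 steps computed alike whose labelled atoms bear over 0.10 e less charge, signs aside, at the transition state, acetonitrile in the conductor-like model lowers the barrier in 31, raises it in 33 and leaves it about the same in 36: this step belongs to the 33 with the higher barrier; in SMD acetonitrile leaves this step's barrier about the same.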